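In `O=[c:3]1[o:9][c:7](-c2cccc(C3OCCO3)c2)[n:1][s:5]1>>O=[C:3]=[O:9].c1cc(C2OCCO2)cc([C:7]#[N+:1][S-:5])c1`, C7-O9 and S5-C3 are the bonds that break, and no link between atoms previously unbonded has to be made. The reactant is a single molecule built on a five-membered heterocycle, whose ring atoms are two carbons, one oxygen, one nitrogen and one sulfur. Within that ring, O9 links the carbonyl carbon C3 to C7, N1 links C7 to S5, and S5 closes the ring at C3. C3 bears the exocyclic carbonyl oxygen. C7 carries the one substituent of the ring, a phenyl group, while N1 and S5 carry none. That phenyl group holds, in the position meta to C7, a dioxolane ring attached through the carbon that stands between its two oxygens. The loss of the two ring bonds gives two separate molecules. One is carbon dioxide: C3-O9 rises to a double bond, and C3 now bears two doubly bound oxygens. In the other, the ring is gone, C7 and N1 are joined by a triple bond, N1 bears a formal positive charge, and S5, bound to N1 alone, bears a formal negative charge. Of this reaction's class 41 reactions are computed by us and summarised on a card (the numbers of one class's reactions, counted together); each is, as drawn, a loss of carbon dioxide from a 1,3,4-oxathiazol-2-one to a nitrile sulfide; without exception they start from a 5-phenyl-1,3,4-oxathiazol-2-one with a group in the meta position. Energies are electronic energies at ωB97M-V/def2-TZVP//B3LYP-D3(BJ)/def2-SVP in the gas phase; a barrier counts from the minimum at the reactant end of the path. On the card the middle eight tenths of the barriers run from 40.7 kcal/mol to 41.9 kcal/mol, around a median of 41.3 kcal/mol. The card checks itself: one member is left out and estimated by the median of the rest, and so each in turn; the mean miss is 0.5 kcal/mol, and for 100% of the members the estimate comes within two kcal/mol. For this reaction, left out of the count, the card says 41.3 kcal/mol. For this reaction the calculation gives a barrier of 41.2 kcal/mol. The range of eight in ten of the card's barriers has this one inside it. The estimate is 0.1 kcal/mol too high; this miss is smaller than the card's mean error, 0.5 kcal/mol. At the saddle point, C7-O9 measures 2.05 Å to 2.06 Å in eight of ten of the card's reactions, 2.05 Å by the card's estimate and 2.05 Å in the calculation; S5-C3 measures 2.18 Å to 2.20 Å in eight of ten of the card's reactions, 2.19 Å by the card's estimate and 2.19 Å in the calculation.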